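`Cl[B:8](Cl)[CH2:4]/[CH:2]=[CH:3]/c1ccncc1`

Straight from the drawing: boron B8 holds two chlorine atoms, and a pyridine ring sits on C3, as in `Cl[B:8](Cl)[CH2:4]/[CH:2]=[CH:3]/c1ccncc1>>Cl[B:8](Cl)[C@@H:3](c1ccncc1)[CH:2]=[CH2:4]`. The step drawn here, read from left to right, is a 1,3-borotropic shift of an allylboron compound. The left-hand molecule has a three-carbon chain, C4, C2 and C3, with boron at one end and the ring at the other. C4 is a methylene carbon bonded to B8 and C2. C2 and C3 each bear one hydrogen and share the double bond, drawn trans, with C4 and the ring on opposite sides of it. The ring is joined through the carbon opposite its nitrogen. In the right-hand molecule, C3 holds B8, the ring, C2 and one hydrogen, four different partners, and it is drawn as a single stereocentre. C2 bears one hydrogen, and C4 is a methylene end with no bond to boron. B8-C3 is the new bond, and B8-C4 is lost. C2-C3 drops to a single bond, and C4-C2 rises to a double bond. All energies are electronic energies in the gas phase; one set of geometries, optimised at B3LYP-D3(BJ)/def2-SVP, serves both levels; a reaction energy is the difference between the reactant and the product, each at its lowest located minimum. At B3LYP/def2-SVP this step's reaction energy is 8.4 kcal/mol; at B3LYP-D3(BJ)/def2-SVP it is 6.0 kcal/mol; the shift is -2.4 kcal/mol. In this class, with 211 steps counted, the median shift is -1.9 kcal/mol, with eight of ten between -2.9 kcal/mol and -0.8 kcal/mol; this step, one of those counted, lies inside that span. With a further step of this class in hand, the estimate of the reaction energy at B3LYP-D3(BJ)/def2-SVP is the value at B3LYP/def2-SVP less 1.9 kcal/mol; the margin is 1.1 kcal/mol, that span's farthest reach from its median; the margin tells how well the one level can stand in for the other in this class, not how accurate either is. Worked on this step, 8.4 kcal/mol less 1.9 kcal/mol makes 6.5 kcal/mol; at B3LYP-D3(BJ)/def2-SVP the calculation gives 6.0 kcal/mol, a gap of 0.5 kcal/mol, inside the margin.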